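Faced with `[CH2:7]=[NH+:4][CH2-:8].C[C:6]#[C:2]c1c(F)c(F)c(F)c(F)c1F>>C[C:6]1=[C:2](c2c(F)c(F)c(F)c(F)c2F)[CH2:8][NH:4][CH2:7]1`, the forecaster thought at once of how reactive the chain of C7, N4 and C8 should be. As drawn, from left to right, this step is a 1,3-dipolar cycloaddition of an azomethine ylide to an alkyne. Partner A is `[CH2:7]=[NH+:4][CH2-:8]`, which bears N4, C7 and C8, and partner B is `C[C:6]#[C:2]c1c(F)c(F)c(F)c(F)c1F`, which bears C2 and C6. In partner A, N4 carries the formal positive charge and C8 the formal negative one. Two bonds form, C7-C6 and C8-C2, and the ring of the product has five atoms, with N4 between C7 and C8. The pentafluorophenyl ring stands on C2 and the methyl group on C6. The triple bond between C6 and C2 is drawn as a double bond in the product, and the double bond between C7 and N4 as a single bond.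

What could be said from these drawings alone? The forecaster reasoned that the orbitals of partner A would lie close to those of alkynes, which should keep the intrinsic barrier low. The pentafluorophenyl ring was thought to pull electron density out of the triple bond and to lower its empty orbital. Filled orbitals of partner A should then donate into that empty orbital, most strongly at C6. The forecaster argued that negative charge would be best accommodated on C2, next to the ring. That ring was also thought to hinder approach to C2. The forecaster concluded that C7-C6 should be the tighter contact at the transition state and C8-C2 the looser one. With so reactive a pair, the transition state should come early. The forecaster expected the loss of translational and rotational freedom to add to the electronic barrier.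

All of this needs checking, one question at a time. Does a single saddle point carry the whole change? The path has a single stage, and its transition state has a single imaginary frequency of 243i cm-1. At that point the reacting atoms form a ring of five atoms.

How far apart do the carbons stand there? The optimised structure has C7-C6 measuring 2.42 Å at the transition state, and the forecast of 2.25 Å for C7-C6 came out 0.17 Å too short. The same question goes to the other new contact. At that pair of atoms the calculation finds C8-C2 measuring 2.64 Å. The forecast of 2.45 Å for C8-C2 came out 0.19 Å too short. Where do the two distances end up? The path closes with C7-C6 measuring 1.52 Å at the product end of the path and C8-C2 measuring 1.53 Å.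

A distance alone leaves open how much bonding exists at the saddle point, so a second measure is needed. Bond orders are Wiberg bond orders in the IAO basis and charges are IAO charges, at B3LYP-D3(BJ)/def2-SVP. The new contacts show a C7-C6 bond order of 0.22 at the transition state and a C8-C2 bond order of 0.15. The bonds already present in the partners stand at a C7-N4 bond order of 1.33, a C6-C2 bond order of 2.52 and an N4-C8 bond order of 1.40. How far along the way are the new bonds? C7-C6 stands at 21% of its change in bond order, and C8-C2 stands at 14% of its change in bond order. The two forming bonds have made 17% of their change in bond order on average, and the blind forecast that the transition state would be early holds: the transition state is early.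

What does the motion across the saddle look like? C7-C6 makes up 70% of the stretching of the two forming bonds in the imaginary mode, and C8-C2 makes up 30% of the stretching of the two forming bonds in the imaginary mode.

Which way do electrons pass between the partners? Partner A has given up 0.18 e of charge at the transition state, and partner B has taken up 0.18 e of charge at the transition state. Which orbitals are on offer? Partner A brings the HOMO of partner A at -4.3 eV at B3LYP-D3(BJ)/def2-SVP and the LUMO of partner A at 0.1 eV at B3LYP-D3(BJ)/def2-SVP. Partner B brings the HOMO of partner B at -6.8 eV at B3LYP-D3(BJ)/def2-SVP and the LUMO of partner B at -1.6 eV at B3LYP-D3(BJ)/def2-SVP. Which pairing stands closer? The gap from the HOMO of partner A to the LUMO of partner B at B3LYP-D3(BJ)/def2-SVP, 2.8 eV, is smaller than the gap from the HOMO of partner B to the LUMO of partner A at B3LYP-D3(BJ)/def2-SVP, 6.9 eV.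

That leaves the energies, and a sceptic wants the convention stated before any value. Energies are given in free energy (low modes after Grimme, 1 atm) at ωB97M-V/def2-TZVP//B3LYP-D3(BJ)/def2-SVP in the gas phase and a barrier is counted from the complex of the two partners, unless something else is named. What lies between the two ends of the path? The calculation gives a reaction energy of -75.9 kcal/mol in free energy (low modes after Grimme, 1 atm) between the minima at the two ends of the path at ωB97M-V/def2-TZVP//B3LYP-D3(BJ)/def2-SVP in the gas phase.

Does a surrounding medium matter to the climb? At B3LYP-D3(BJ)/def2-SVP, in electronic energy, the SMD (solvation model based on density) continuum model of acetonitrile in place of the gas phase moves the barrier, counted from the complex of the two partners, by 0.2 kcal/mol: the two values count as about the same. At B3LYP-D3(BJ)/def2-SVP, in electronic energy, the SMD (solvation model based on density) continuum model of toluene in place of the gas phase moves the barrier, counted from the complex of the two partners, by 0.0 kcal/mol: the two values count as about the same.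

And how much hangs on the choice of method, with the height itself still to come?

Keeping the structures of the saddle point and of the minima on both sides as B3LYP-D3(BJ)/def2-SVP gave them, the barrier in free energy (low modes after Grimme, 1 atm) above the complex of the two partners in the gas phase is 5.2 kcal/mol at B3LYP-D3(BJ)/def2-SVP, 4.3 kcal/mol at B3LYP-D3(BJ)/6-31G(d), 4.5 kcal/mol at PBE0-D3(BJ)/def2-TZVP, 6.8 kcal/mol at ωB97X-D/6-311+G(d,p) and 6.4 kcal/mol at ωB97M-V/def2-TZVP. The blind forecast of 12.0 kcal/mol for the barrier in free energy (low modes after Grimme, 1 atm) above the complex of the two partners at ωB97M-V/def2-TZVP//B3LYP-D3(BJ)/def2-SVP in the gas phase came out 5.6 kcal/mol too high.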